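The bonds to be made are read from the labelled reaction `CC(=O)[N-:9]/[N+:6](C)=[N:4]/C.CO[CH:5]=[CH2:7]>>CO[C@H:5]1[N:4](C)[N:6](C)[N:9](C(C)=O)[CH2:7]1`. The step drawn here, read from left to right, is a 1,3-dipolar cycloaddition of an azimine to an alkene. The azimine is a chain of three nitrogens, N4, N6 and N9. N4 carries a methyl group and is double-bonded to N6, which carries a further methyl group and the formal positive charge. N9 carries an acetyl group and the formal negative charge. The alkene is methyl vinyl ether: C5 bears the methoxy group and one hydrogen, and C7 is a methylene end. N4-C5 forms at the methoxy-bearing carbon, and N9-C7 forms at the methylene end. N4-N6 drops to a single bond, and C5-C7 drops to a single bond. The product has a five-membered ring of three nitrogens and two carbons, and all three nitrogens are neutral in it, each with its one substituent outside the ring. C5 is a stereocentre in the product, with the methoxy group, hydrogen, N4 and C7 around it. No structure was relaxed in a solvent model: each such model acts on the gas-phase geometries as they are; the zero of every barrier is the separated molecules; every barrier here is an electronic energy at B3LYP-D3(BJ)/def2-SVP. From a conductor-like polarizable continuum model of acetonitrile to the SMD (solvation model based on density) continuum model of acetonitrile this step's barrier goes from 12.4 kcal/mol to 11.5 kcal/mol, and the shift is -0.9 kcal/mol. Across the 224 steps counted in this class, the median of the shifts is -0.7 kcal/mol, and -1.2 kcal/mol to -0.3 kcal/mol is the span of eight in ten; this step is one of the counted; it lies within that span. As for a further step of this class, the barrier in the conductor-like model of acetonitrile less 0.7 kcal/mol serves as the estimate of the one in the SMD model of acetonitrile; that estimate has a margin of 0.5 kcal/mol, the span's greatest distance from the median; such a margin leaves each model's own error aside; more than half of the median shift is margin here (0.5 kcal/mol of 0.7 kcal/mol): the direction carries to a further step, the size much less so. Worked through for this step, 12.4 kcal/mol less 0.7 kcal/mol equals 11.7 kcal/mol; computed in the SMD model of acetonitrile, the barrier is 11.5 kcal/mol, and that leaves 0.2 kcal/mol, inside the margin; with nothing taken off the gap would be 0.9 kcal/mol. On the same geometries the more reliable ωB97M-V/def2-TZVP puts this step's gas-phase barrier 7.7 kcal/mol higher than B3LYP-D3(BJ)/def2-SVP does.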